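`O=C(C(F)(F)F)[C@@H:2]1[CH2:6][C@@H:9]2[CH:1]=[CH:5][C@H:3]1[CH:10]=[CH:7]2>>O=C(C(F)(F)F)[CH:2]=[CH2:6].[cH:9]1[cH:1][cH:5][cH:3][cH:10][cH:7]1`

`CC(C)C[C@H:2]1[CH2:6][C@@H:9]2[CH:1]=[CH:5][C@H:3]1[CH:10]=[CH:7]2>>CC(C)C[CH:2]=[CH2:6].[cH:9]1[cH:1][cH:5][cH:3][cH:10][cH:7]1`

The two reactions shown share their class: either one, taken from left to right as drawn, is a retro-Diels-Alder loss of an alkene from a bicyclooctadiene to an arene.

Same in both members: one labelled carbon skeleton on the left-hand side, and benzene as one of the two molecules on the right-hand side. The left-hand side is a single molecule, with bridgeheads C9 and C3 joined by three two-carbon bridges: C1-C5 and C10-C7, both double bonds, and the single bond C2-C6. On the right, two bonds are gone: C9-C6 and C3-C2. The atoms C9, C1, C5, C3, C10 and C7 now make up benzene, and C2 and C6 belong to an alkene. C2-C6, single on the left, is double on the right. C9-C1, C9-C7, C5-C3 and C3-C10, single on the left, and C1-C5 and C10-C7, double on the left, are all ring bonds of benzene on the right. The right-hand side has no bond between atoms that are unbonded on the left.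

One group changes, and it stands on C2, an atom whose bonds change. The trifluoroacetyl member has a trifluoroacetyl group there, attached through its carbonyl carbon; the isobutyl member has an isobutyl group, attached through its methylene carbon. On the left the group sits on the ring carbon bonded to C3 and C6. On the right it sits on the alkene carbon double-bonded to C6, the methylene end.

The four numbers rest on the structures optimised in the gas phase; lower means more negative or less positive, and a lower member is named only where the two differ by more than 1.0 kcal/mol; a reaction energy is, for both members, the difference between the separate, relaxed molecules of the two sides, left-hand side subtracted from right-hand side; the four reaction energies are electronic energies, computed at B3LYP-D3(BJ)/def2-SVP.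

For the reaction energy in the gas phase the calculation returns -5.1 kcal/mol for the trifluoroacetyl member and -6.7 kcal/mol for the isobutyl member: the isobutyl member is lower in reaction energy by 1.6 kcal/mol.

In a conductor-like polarizable continuum model of toluene the reaction energy of the trifluoroacetyl member is -6.0 kcal/mol and that of the isobutyl member -7.5 kcal/mol; the two differ by 1.5 kcal/mol, with the isobutyl member the lower.

Run the isobutyl member's reaction forwards and the trifluoroacetyl member's backwards, on paper: the energy of that exchange is the isobutyl member's reaction energy less the trifluoroacetyl member's.

Putting the conductor-like model of toluene in place of the gas phase shifts the trifluoroacetyl member's reaction energy by -0.9 kcal/mol and the isobutyl member's by -0.8 kcal/mol; the difference between the two changes by 0.1 kcal/mol, from -1.6 kcal/mol to -1.5 kcal/mol.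

The count for this class covers 62 pairs built from 62 reactions: this change of medium shifts a reaction energy by 0.7 kcal/mol and the difference within a pair by 0.1 kcal/mol, median sizes; in eight pairs out of ten the difference changes by at most 0.3 kcal/mol; of 26 pairs with a lower member in the gas phase, that member is still the lower in the conductor-like model of toluene in 25, the other one in none, and the call is too close in 1; this pair was itself counted.

On a further pair from this class, take the difference in the conductor-like model of toluene to be its value in the gas phase: within 0.3 kcal/mol of that value eight times out of ten; of the 26 ranked pairs the ranking survives in 25; one reaction energy alone shifts by 0.7 kcal/mol in the median, at least double the 0.1 kcal/mol of a difference; the counts compare one setting with the other and give no verdict on the continuum model.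

This pair's own difference changes by 0.1 kcal/mol between the two settings, within the rule's 0.3 kcal/mol; the isobutyl member stays the lower member, in the gas phase and in the conductor-like model of toluene.

How often such an estimate holds was counted on some computed cases of the class; for further cases it may hold less often.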